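The forecaster could see the structures, the bonds that change, the level and the medium, and it could see no number from the calculation. The step as drawn: `CO[c:9]1[cH:3][cH:6]o[cH:2]1.CCC(=O)/[CH:4]=[CH:8]\C>>CCC(=O)[C@H:4]1[C@H:6]2O[C@H:2]([C:9](OC)=[CH:3]2)[C@H:8]1C`. As drawn, from left to right, this step is a Diels-Alder reaction. Partner A is `CO[c:9]1[cH:3][cH:6]o[cH:2]1`, which bears C2, C3, C6 and C9, and partner B is `C/[CH:8]=[CH:4]\C(=O)CC`, which bears C4 and C8.

Reading the drawing: partner A is a five-membered ring with one oxygen, and a methoxy group sits on C9. C2 and C6 are the ring carbons bonded to that oxygen. Partner B carries a propanoyl group on C4 and a methyl group on C8. Two bonds form, C6-C4 and C2-C8, and they close a six-membered carbon ring with the oxygen as a bridge. C3-C9 rises to a double bond, while C4-C8, C6-C3 and C9-C2 each drop to a single bond.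

From the structures one would expect the methoxy group on C9 to act as a donor. The forecaster reasoned that this group would push up the filled orbital of the ring and concentrate it on the neighbouring terminus C2. It reasoned that the carbonyl group on C4 would withdraw from the alkene and concentrate the empty orbital on the remote carbon C8. The largest coefficients would then meet in C2-C8, which should make that bond the shorter and the more fully formed one at the transition state. C6-C4 was expected to lag and to stay longer. The forecaster thought the methyl group on C8 would blunt this imbalance and leave its direction intact.

For the climb, the forecaster reasoned that the ring of partner A would have to give up its own stabilisation, which would cost more than an open diene would. It thought the methyl and propanoyl groups standing cis on the alkene would add a penalty, and that the methoxy donor would pull the other way. The forecaster concluded with one figure for the barrier in electronic energy. It expected bonds that were partly formed yet still long at the transition state. The forecaster judged that such bonds and a moderately exothermic reaction would put the transition state in the central region.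

Now the calculation. Here the level is ωB97M-V/def2-TZVP//B3LYP-D3(BJ)/def2-SVP in the gas phase, energies are told in electronic energy and a barrier is measured from the separated molecules, save where something else is named. This step's numbers are for its exo transition state. For this step the calculation finds a barrier that comes to 17.7 kcal/mol in electronic energy above the separated molecules at ωB97M-V/def2-TZVP//B3LYP-D3(BJ)/def2-SVP in the gas phase. The blind forecast of 20.0 kcal/mol for the barrier in electronic energy above the separated molecules at ωB97M-V/def2-TZVP//B3LYP-D3(BJ)/def2-SVP in the gas phase came out 2.3 kcal/mol too high. Across the whole step comes a reaction energy that comes to -18.1 kcal/mol in electronic energy between the separate, relaxed molecules of the two sides at ωB97M-V/def2-TZVP//B3LYP-D3(BJ)/def2-SVP in the gas phase.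

Next the frontier orbitals. Partner A has the HOMO of partner A at -5.8 eV at B3LYP-D3(BJ)/def2-SVP and the LUMO of partner A at 0.3 eV at B3LYP-D3(BJ)/def2-SVP. Partner B has the HOMO of partner B at -6.7 eV at B3LYP-D3(BJ)/def2-SVP and the LUMO of partner B at -1.5 eV at B3LYP-D3(BJ)/def2-SVP. The gap from the HOMO of partner B to the LUMO of partner A at B3LYP-D3(BJ)/def2-SVP, 6.9 eV, is larger than the gap from the HOMO of partner A to the LUMO of partner B at B3LYP-D3(BJ)/def2-SVP, 4.3 eV.

On to the geometry of the saddle point, where the optimised structure has C6-C4 at 2.42 Å at the transition state. The forecast of 2.42 Å for C6-C4 came out exactly right, which counts as a hit. At the C2 end the computed structure has C2-C8 at 1.94 Å. The forecast of 2.18 Å for C2-C8 came out 0.24 Å too long. For scale, the path closes with C6-C4 at 1.57 Å at the product end of the path and C2-C8 at 1.57 Å.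

Bond orders are Wiberg bond orders in the IAO basis and charges are IAO charges, at B3LYP-D3(BJ)/def2-SVP. On charge: partner A has given up 0.21 e of charge at the transition state, and partner B has taken up 0.21 e of charge at the transition state. The two new bonds carry a bond order of 0.28 for C6-C4 at the transition state and a bond order of 0.54 for C2-C8. In the ring of partner A stand a bond order of 1.45 for C3-C9, a bond order of 1.33 for C6-C3 and a bond order of 1.18 for C9-C2. The alkene bond of partner B shows a bond order of 1.34 for C4-C8.

How far along is all this? C6-C4 has covered 29% of the way to its product bond order, while C2-C8 has covered 56% of the way to its product bond order. On average the two forming bonds stand at 43% of their change in bond order. Along the path C6-C4 lags behind C2-C8, and along the path the bonds change in one stage. The blind forecast that the transition state would be central holds: the saddle point is central.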